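`[BH3-:8][NH3+:9].CCOC[CH:5]=[O:3]`

H9-O3 and H8-C5 have to be made, H9-N9 and B8-H8 have to be broken, and C5-O3 drops to a single bond. Written with its atom labels, the reaction is `[BH3-:8][NH3+:9].CCOC[CH:5]=[O:3]>>[BH2:8][NH2:9].CCOC[CH2:5][OH:3]`.

The reagent is `[BH3-][NH3+]`, labelled `[BH3-:8][NH3+:9]`. Boron B8 carries three hydrogens and a formal negative charge; nitrogen N9 carries three hydrogens and a formal positive charge. The two atoms are joined directly, by a single line as drawn. Both ends of this small molecule bear hydrogens and nothing else. H8 is one of the hydrogens on B8 and H9 is one of those on N9; the other two on each atom stay where they are.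

The partner is `CCOCC=O`, ethoxyacetaldehyde, labelled `CCOC[CH:5]=[O:3]`. Its reacting end is the aldehyde group, in which C5 carries one hydrogen and is double-bonded to O3. Next to C5 stands a methylene group, and that methylene carries an ethoxy group, with one carbon between C5 and the ether oxygen.

Two molecules come out. One is `BN`, aminoborane, labelled `[BH2:8][NH2:9]`: B8 keeps two hydrogens, N9 keeps two hydrogens, the formal charges are gone, and the two atoms stay joined. The other is `CCOCCO`, ethoxyethanol, labelled `CCOC[CH2:5][OH:3]`. In it C5 has become a methylene carbon, bearing the former H8 beside its original hydrogen, and O3 is a hydroxyl oxygen holding the former H9. The neighbouring methylene and the ethoxy group end up exactly where they were, and the chain still runs from the ethyl group through the ether oxygen and that methylene to C5 and O3.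

This reaction's class has a card, which rests on 43 reactions of our own computing; each is, as drawn, a transfer of two hydrogens from an amine borane to a carbonyl group, and has a path that joins its two ends; all of them pair ammonia borane or an amine borane with an aliphatic aldehyde. A barrier counts from the separated molecules; all energies are electronic, at ωB97M-V/def2-TZVP//B3LYP-D3(BJ)/def2-SVP in the gas phase. The card's barriers have a median of 2.9 kcal/mol; eight of ten lie between 0.8 kcal/mol and 5.4 kcal/mol. Tried on its own members, each left out in turn, the median of the others misses the calculated barrier by 1.8 kcal/mol on the mean; 65% of these estimates lie within two kcal/mol. Made without this reaction, the estimate is 2.9 kcal/mol. The calculation gives a barrier of 4.7 kcal/mol. This barrier lies inside the span in which eight of ten of the card's barriers lie. At 1.8 kcal/mol too low, the estimate's miss is about as large as the card's mean error of 1.8 kcal/mol. At the saddle point, for H9-O3 eight of ten of the card's reactions have 1.33 Å to 1.41 Å, the card estimates 1.38 Å, and the calculation gives 1.38 Å; for H8-C5 eight of ten of the card's reactions have 1.36 Å to 1.42 Å, the card estimates 1.39 Å, and the calculation gives 1.42 Å; for H9-N9 eight of ten of the card's reactions have 1.13 Å to 1.16 Å, the card estimates 1.14 Å, and the calculation gives 1.14 Å; for B8-H8 eight of ten of the card's reactions have 1.35 Å to 1.38 Å, the card estimates 1.37 Å, and the calculation gives 1.35 Å. As judged by how far its bonds have changed, the saddle point is early.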